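In `C=C[C:1]#[N+:9][O-:6].C1C[C:4](=[O:8])C1>>C=C[C:1]1=[N:9][O:6][C:4]2(CCC2)[O:8]1`, a vinyl group sits on C1 of the nitrile oxide `C=C[C:1]#[N+:9][O-:6]`, next to the formally positive N9, which carries the formally negative O6, while two ring methylene groups flank the carbonyl carbon C4 of cyclobutanone `[O:8]=[C:4]1CCC1`. As drawn, from left to right, this step is a 1,3-dipolar cycloaddition of a nitrile oxide to a carbonyl group. C1 bears no hydrogen and is joined to N9 by a triple bond; C4 is joined to O8 by a double bond and belongs to a four-membered ring. Two bonds form, C1-O8 and O6-C4, each joining an oxygen of one molecule to the reacting carbon of the other. O8-C4 drops to a single bond, and C1-N9 drops from a triple to a double bond. The product `C=C[C:1]1=[N:9][O:6][C:4]2(CCC2)[O:8]1` carries no formal charges. Its five-membered ring runs through C1, N9, O6, C4 and O8, and C4, now bearing both oxygens, is the spiro centre shared with the four-membered ring. Each barrier stands above the separated molecules; one level serves throughout, B3LYP-D3(BJ)/def2-SVP, and the energies are electronic; the geometries are those optimised in the gas phase, and a solvent model enters by single-point energies on them. The barrier of this step is 9.9 kcal/mol in the gas phase, 13.7 kcal/mol in a conductor-like polarizable continuum model of acetonitrile; that makes a shift of +3.8 kcal/mol. With 72 steps of this class counted, the shift of the barrier has +2.8 kcal/mol as its median and +2.3 kcal/mol to +3.5 kcal/mol as the span of eight in ten; this step is one of the counted; it lies above that span. As for a further step of this class, the class's rule gives that step's barrier in the conductor-like model of acetonitrile as the one in the gas phase plus 2.8 kcal/mol; the margin on that is 0.7 kcal/mol (so far does the span reach from its median); the margin is as wide as the shift scatters in the class and says nothing of a model's accuracy. Worked through for this step, 9.9 kcal/mol plus 2.8 kcal/mol equals 12.7 kcal/mol, beside 13.7 kcal/mol computed in the conductor-like model of acetonitrile, a distance of 1.0 kcal/mol, outside the margin; had nothing been added, 3.8 kcal/mol would lie between the two.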